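`CC/[CH:1]=[CH:3]/[CH:9]=[CH:2]\[CH:6]=[C:8]=O`

Look at C8-C1 and the chain around it in `CC/[CH:1]=[CH:3]/[CH:9]=[CH:2]\[CH:6]=[C:8]=O>>CC[C@H:1]1[CH:3]=[CH:9][CH:2]=[CH:6][C:8]1=O`: which bonds have to be made, and which broken? The step drawn here, read from left to right, is a six-electron ring closure of a dienylketene to a cyclohexa-2,4-dienone. What do you have on the left? You have an open chain of carbons, running C1, C3, C9, C2, C6, C8. On the right you have a ring of six carbons. Which bond is new? C8-C1 forms and closes the ring. What is gone? No link between two atoms is lost; the changes lie in the double bonds. C3-C1 drops to a single bond, C2-C9 drops to a single bond, and C8-C6 drops to a single bond. C9-C3 rises to a double bond, and C6-C2 rises to a double bond. And what sits at the two reacting atoms? C1 bears an ethyl group and a hydrogen, and in the product it is a stereocentre, drawn with one configuration. C8 bears the oxygen: it is a ketene carbon on the left and a ketone carbon on the right. The class is one in which one molecule becomes another; both reaction energies are taken between the reactant and the product, each at its lowest located minimum, the reactant side's energy being taken off the product side's; a single level serves throughout, B3LYP-D3(BJ)/def2-SVP in the gas phase, for geometries and harmonic frequencies too; free energies are for ideal gases at 298.15 K, each species at 1 atm. This step's reaction energy is -23.6 kcal/mol in electronic energy and -19.7 kcal/mol in free energy: a correction of +3.9 kcal/mol. Of this correction +1.2 kcal/mol is zero-point energy and thermal enthalpy and +2.7 kcal/mol the entropy term. Across all classes, over 14,077 computed steps in which one molecule becomes another (none larger than 26 non-hydrogen atoms), the median of the corrections is 0.0 kcal/mol and four in five fall between -1.7 kcal/mol and +2.8 kcal/mol; where no class is known, nothing is added to the electronic reaction energy; keep a margin of 2.8 kcal/mol. In this one class 127 steps are counted: median correction +3.4 kcal/mol, four fifths of them between +2.6 kcal/mol and +4.3 kcal/mol; this step's own correction lies inside that range. On a further step of the class the estimate of the reaction energy in free energy is its electronic reaction energy plus 3.4 kcal/mol, give or take 0.9 kcal/mol, as far as that range reaches from the median; a margin here is on the correction alone, not on the reaction energy's own accuracy. On this step the coarser rule adds nothing: -23.6 kcal/mol against -19.7 kcal/mol computed, 3.9 kcal/mol apart, outside the coarser rule's margin of 2.8 kcal/mol. Worked with the class's median, -23.6 kcal/mol plus 3.4 kcal/mol comes to -20.2 kcal/mol, 0.5 kcal/mol from the computed -19.7 kcal/mol, inside the class's margin of 0.9 kcal/mol; the nearer estimate is the class's.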